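Take what the forecaster could see, which is what you can see now: the structures and the bonds that change. It could see no energy and no length from any calculation. Here is the reaction: `[CH2:2]=[C:8]1[C@@H](C=C)c2c(OC)cc(cc2OC1=O)OC.[N:6]([CH2:3])(C)C>>c1(OC)cc(c2[C@@H]([C:8]([CH2:2][CH2:3][N:6](C)C)C(=O)Oc2c1)C=C)OC`.

What can you read off the drawing? The substrate has a six-membered ring holding an ester group, fused to a benzene ring with two methoxy groups, and a vinyl group stands on the six-membered ring. In the substrate, C8 is double-bonded to the methylene carbon C2. In the dimethylaminomethyl radical, C3 is bonded to N6. The new bond is C2-C3, and C8-C2 falls to a single bond. In the product, the unpaired electron is drawn on C8.

The step is an attack of a carbon radical on the methylene end of an alkene that bears a carbonyl group.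

How high should the barrier be? The forecaster reasoned that the lone pair on N6 would make C3 a strongly nucleophilic carbon. It reasoned that the alkene would be a good acceptor, and that the aryl ester would activate it further. A sigma bond should replace a pi bond and a stabilised radical should form, so the forecaster expected a strongly exothermic step. The transition state should then be early, with a long forming bond. Charge transfer from the amino fragment to the ring should help as well. The forecaster thought that the partners would bind to each other before reacting, and it reasoned that a clear barrier would remain when counted from that bound pair. For C2-C3 the forecaster expected a separation slightly longer than in a less activated radical addition.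

Now you can put the calculation beside all this.

A neural network potential named OrbMol v2 gave both geometries and energies. Counting starts at the complex of both partners, in gas-phase electronic energy.

So how high is the barrier? The calculation yields a barrier of 2.6 kcal/mol. The blind forecast of 5.0 kcal/mol for the barrier proved 2.4 kcal/mol too high. The start is one located arrangement of the partners, in one conformer, which need not be the lowest.

And the energy of the whole step? Here you have a reaction energy of -21.4 kcal/mol, between the path's two minima.

Turn now to the geometries, and begin with the alkene bond. Set the three pictures side by side and you have C8-C2 at 1.33 Å at the path's start, C8-C2 measuring 1.35 Å at the transition state and C8-C2 measuring 1.48 Å at the product end.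

What about the bond between the radical carbon and nitrogen? The optimised structures have an N6-C3 separation of 1.38 Å at the start of the path, N6-C3 measuring 1.36 Å in the transition structure and N6-C3 measuring 1.44 Å at the end of the path.

That leaves the new bond. You find C2-C3 of length 1.56 Å at the path's end, and then C2-C3 measuring 2.51 Å at the saddle point. The forecast of 2.38 Å for C2-C3 turned out 0.13 Å too short. The potential stands in for ωB97M-V in def2-TZVPD.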